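`COC(=O)c1ccc([C:2]2=[C:6](Cl)[CH2:9][O:7][C:8](=O)[CH2:3]2)cc1>>COC(=O)c1ccc([C:2]([C:6](Cl)=[CH2:9])=[CH2:3])cc1.O=[C:8]=[O:7]`

`O=[C:8]1[CH2:3][C:2](Cl)=[C:6](Cl)[CH2:9][O:7]1>>O=[C:8]=[O:7].Cl[C:2](=[CH2:3])[C:6](Cl)=[CH2:9]`

One class holds both reactions shown: taken from left to right as drawn, either one is a retro-hetero-Diels-Alder loss of carbon dioxide from a 3,6-dihydro-2-pyranone to a diene.

What stays the same in both reactions is the set of atoms that react. The left-hand side of each is one six-membered ring with a single ring oxygen, a ring carbonyl group and one ring double bond; the right-hand side of each is two molecules, a diene and carbon dioxide. The ring runs from C2 through C6, C9, O7, C8 and C3 back to C2, with its double bond between C2 and C6 and a chlorine atom on C6 in both members. Two ring bonds break: C3-C8 and C9-O7. C3-C2 rises to a double bond, C6-C9 rises to a double bond, and C2-C6 drops to a single bond. O7-C8 rises to a double bond, and C8 and O7 make up the carbon dioxide along with the carbonyl oxygen. C3, C2, C6 and C9 make up the diene, with methylene ends at C3 and C9.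

The one group that is changed sits on C2: a 4-(methoxycarbonyl)phenyl group in the 4-(methoxycarbonyl)phenyl member, a chlorine atom in the chloro member. On the left-hand side it therefore stands on a carbon of the ring double bond, an atom whose bonds to C3 and C6 change order, and next to C3, one end of the broken C3-C8 bond. On the right-hand side it stands on an inner carbon of the diene.

Neither the kind of energy nor the medium changes: each number is an electronic reaction energy in the gas phase; lower means further towards the negative; at 1.0 kcal/mol or less apart, two reaction energies are too close to call; the four numbers rest on the structures optimised at B3LYP-D3(BJ)/def2-SVP; both reaction energies are defined alike: the difference between the separate, relaxed molecules of the two sides, with the left-hand side subtracted.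

At B3LYP-D3(BJ)/def2-SVP the 4-(methoxycarbonyl)phenyl member shows a reaction energy of 3.0 kcal/mol, the chloro member one of 1.4 kcal/mol: a difference of 1.6 kcal/mol, and the chloro member lies lower.

Taken at ωB97M-V/def2-TZVP, the reaction energy is 1.3 kcal/mol in the 4-(methoxycarbonyl)phenyl member's case and 1.0 kcal/mol in the chloro member's, 0.3 kcal/mol from each other: no lower member is named.

The chloro member's reaction energy less the 4-(methoxycarbonyl)phenyl member's equals the energy of an exchange on paper, in which the chloro member's reaction runs forwards and the 4-(methoxycarbonyl)phenyl member's backwards.

The shifts from B3LYP-D3(BJ)/def2-SVP to ωB97M-V/def2-TZVP are -1.7 kcal/mol (the 4-(methoxycarbonyl)phenyl member) and -0.4 kcal/mol (the chloro member): the difference goes from -1.6 kcal/mol to -0.3 kcal/mol, a change of 1.3 kcal/mol.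

Within the class (387 counted pairs from 306 reactions), a reaction energy shifts by 1.3 kcal/mol in the median, a difference by 0.4 kcal/mol (sizes only); eight in ten differences change by 1.2 kcal/mol at most; ranking is possible at B3LYP-D3(BJ)/def2-SVP for 285 pairs: at ωB97M-V/def2-TZVP the ranking comes out the same in 254, opposite in none, too close to call in 31; that count includes this pair.

If the pair is a new one of this class, estimate the difference at ωB97M-V/def2-TZVP by the one at B3LYP-D3(BJ)/def2-SVP; eight times out of ten the two lie within 1.2 kcal/mol; of the 285 ranked pairs the ranking survives in 254; single reaction energies are shifted at least twice as much, 1.3 kcal/mol against 0.4 kcal/mol in the median; whether either level is right in itself, these counts do not say.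

Carried over unchanged, this pair's difference would be off by 1.3 kcal/mol, outside the 1.2 kcal/mol allowed; at B3LYP-D3(BJ)/def2-SVP the lower reaction energy belongs to the chloro member; at ωB97M-V/def2-TZVP the call is too close.

How often such an estimate holds was counted on some computed cases of the class; for further cases it may hold less often.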